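`COc1ccc([CH:9]=[N+:2]=[N-:1])cc1.Br[C:8]#[CH:5]`

Take the ring of five reacting atoms at the saddle point, C9, N2, N1, C8 and C5, and keep your eye on those labels while you read the reaction as drawn: `COc1ccc([CH:9]=[N+:2]=[N-:1])cc1.Br[C:8]#[CH:5]>>COc1ccc([C@@H:9]2[N:2]=[N:1][C:8](Br)=[CH:5]2)cc1`. What do you have on the left? One partner is a diazo compound. C9 carries one hydrogen and a benzene ring with a methoxy group para to it. C9 is joined by a double bond to N2, the middle nitrogen, which has a formal plus charge, and N2 is joined to the terminal nitrogen N1, which has a formal minus charge. The other partner is bromoacetylene: a triple bond between C8, which carries the bromine, and C5, which carries a hydrogen.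

Which ends meet? Read the product and you have the answer. C9 is now bonded to C5, and N1 is bonded to C8. So C9-C5 forms and N1-C8 forms, one new bond at each end of the diazo unit, and a ring closes through the two nitrogens. Both new bonds belong to the same step.

What becomes of the bonds that were there already? C9-N2 drops to a single bond, and C5-C8 goes from a triple bond to a double bond. Look at C9 in the product: it has four single bonds, to the benzene ring, to its hydrogen, to N2 and to C5, and it is drawn as a stereocentre. Now look at C8: it keeps its bromine, has gained N1 as a neighbour, and still has its double bond to C5. And the formal charges? The product as drawn carries none.

So you know which bonds change in this step. How high is its barrier?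

No structure was relaxed in a solvent: each number there rests on single points at the gas-phase geometries and is set against the gas phase; energies are electronic, at B3LYP-D3(BJ)/def2-SVP, the barrier counted from the complex of the two partners; 0.5 kcal/mol or less counts as about the same. The calculation gives the step a barrier of 15.9 kcal/mol in the gas phase. In acetonitrile the conductor-like model lowers the barrier by 0.4 kcal/mol and SMD lowers it by 1.2 kcal/mol: the first counts as about the same as in the gas phase. In toluene the conductor-like model lowers the barrier by 0.2 kcal/mol and SMD lowers it by 0.7 kcal/mol: the first counts as about the same as in the gas phase. In the conductor-like model the barrier comes out about the same in acetonitrile and in toluene: 0.2 kcal/mol apart. The charges are IAO charges. The labelled atoms are the diazo carbon C9, the nitrogens N2 and N1, and the alkyne carbons C8 and C5; at them C9-C5 and N1-C8 form, and the orders of C9-N2, C5-C8 and N2-N1 go down. At the transition state the labelled atoms bear 0.18 e less charge, signs aside, than at the reactant end of the path. In every 100 steps computed alike whose labelled atoms bear over 0.10 e less charge, signs aside, at the transition state, acetonitrile in the conductor-like model lowers the barrier in 31, raises it in 31 and leaves it about the same in 38: this step belongs to the 38 with about the same barrier; in SMD acetonitrile lowers this step's barrier.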